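`COC(=O)CC[C:5](C)=[O+:7][BH-:1](C)C`

Student: What happens at the atoms in this step, and how far does its barrier depend on the kind of calculation?

Tutor: H1-C5 forms and B1-H1 breaks in the reaction as drawn: `COC(=O)CC[C:5](C)=[O+:7][BH-:1](C)C>>COC(=O)CC[C@@H:5](C)[O:7][B:1](C)C`. As drawn, from left to right, this step is a hydride shift from boron to carbon in the Lewis adduct of a borane and a carbonyl compound.

Let us go through the left side patiently. The reactant is a single open chain with no ring in it. At one end stands a methyl ester group, and two methylene groups link its carbonyl carbon to C5. C5 also carries a methyl group, and it is joined to O7 by a double bond. O7 bears a formal positive charge and holds B1 as its other neighbour. B1 bears the formal negative charge, and its four neighbours are O7, H1 and two methyl groups. C5 has no hydrogen on it in the reactant, and between H1 and C5 stand B1 and O7.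

Now the remaining bonds. C5-O7 drops to a single bond. B1-O7 is drawn as a single bond on both sides of the arrow. Every bond of the ester group and of the two methylene groups stays as drawn.

In the product, C5 bears four different groups, the former H1, O7, its methyl group and the chain to the ester, and it is drawn with one definite configuration. B1 has three neighbours, O7 and two methyl groups, and neither B1 nor O7 carries a formal charge.

Both barriers are electronic energies in the gas phase, counted from the reactant at its lowest located minimum, on geometries from B3LYP-D3(BJ)/def2-SVP. 14.9 kcal/mol at B3LYP-D3(BJ)/def2-SVP, 13.7 kcal/mol at ωB97M-V/def2-TZVP: this step's barrier moves by -1.2 kcal/mol between the two. Over 120 steps of the class, computed alike, that change has a median of -1.8 kcal/mol; its middle eight tenths run from -2.6 kcal/mol to -0.8 kcal/mol: this step lies inside that span. The barrier at B3LYP-D3(BJ)/def2-SVP with the class's median added came within 1.0 kcal/mol of the barrier at ωB97M-V/def2-TZVP in eight of ten or more of these steps: allow for as much on a next step of the class. This step's own sum, 13.1 kcal/mol, misses its barrier at ωB97M-V/def2-TZVP by 0.6 kcal/mol: within the allowance; taken as it is, the barrier at B3LYP-D3(BJ)/def2-SVP misses that at ωB97M-V/def2-TZVP by 1.2 kcal/mol; this step is itself among the 120 steps counted.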